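`CC(=O)[C@H:4]([O:2][C:3](C)=[O:9])[CH2:6]C(C)C>>C[C:3]([OH:9])=[O:2].CC(=O)/[CH:4]=[CH:6]\C(C)C`

`CC(=O)[C@H:4]([O:2][C:3](C)=[O:9])[CH2:6]C(F)(F)F>>C[C:3]([OH:9])=[O:2].CC(=O)/[CH:4]=[CH:6]\C(F)(F)F`

The two reactions shown share their class: either one, taken from left to right as drawn, is an ester pyrolysis (syn elimination of an acid from a carboxylic or carbonic ester).

Both members share one frame: a methyl ketone whose alpha carbon, C4, carries an acetate through O2, with C3 as the acetate carbon and O9 as its carbonyl oxygen, and next to C4 a carbon, C6, that bears the hydrogen H6. The left-hand side of the isopropyl member and of the trifluoromethyl member is that single ester. The right-hand side of each is two molecules: acetic acid, identical in both members, and an unsaturated ketone.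

The bond changes are the same in both members. The H6-O9 bond is new on the right-hand side, and the H6-C6 and C4-O2 bonds are gone. C6-C4 rises to a double bond. O2-C3 rises to a double bond, and C3-O9 drops to a single bond.

The one group that differs is the group on C6: an isopropyl group in the isopropyl member, a trifluoromethyl group in the trifluoromethyl member. On the left-hand side it sits directly on C6, an atom whose bonds change. On the right-hand side it sits on that same atom, now one end of the double bond C6-C4, in the unsaturated ketone; the acid carries no part of it.

Both reaction energies are defined alike: the difference between the separate, relaxed molecules of the two sides, with the left-hand side subtracted; a difference of 1.0 kcal/mol or less is too close to call; above that, the lower reaction energy is the more negative or less positive one; the four numbers rest on the structures optimised at B3LYP-D3(BJ)/def2-SVP, on which the harmonic frequencies are computed at the same level; the reaction energies compared come from the single level B3LYP-D3(BJ)/def2-SVP, for the gas phase; each free energy is that of ideal gases at 1 atm and 298.15 K; one molecule ends as two in both reactions: translation and rotation are gained at the cost of vibration, a gain of entropy that the free energy counts and the electronic energy does not. In electronic energy, 18.2 kcal/mol is computed as the reaction energy of the isopropyl member, 28.2 kcal/mol as that of the trifluoromethyl member: the isopropyl member is lower in reaction energy by 10.0 kcal/mol. In free energy the isopropyl member shows a reaction energy of 3.6 kcal/mol, the trifluoromethyl member one of 12.2 kcal/mol; the two differ by 8.6 kcal/mol, with the isopropyl member the lower. Subtracting the isopropyl member's reaction energy from the trifluoromethyl member's gives the energy of a formal exchange: the trifluoromethyl member's reaction forwards, the isopropyl member's backwards. On going from electronic energy to free energy the reaction energy of the isopropyl member shifts by -14.6 kcal/mol, the one of the trifluoromethyl member by -16.0 kcal/mol: the difference goes from +10.0 kcal/mol to +8.6 kcal/mol, a change of 1.4 kcal/mol. From 220 reactions of this class 204 pairs were formed and counted: this change of the kind of energy shifts a reaction energy by 14.7 kcal/mol and the difference within a pair by 0.6 kcal/mol, median sizes; in eight pairs out of ten the difference changes by at most 1.1 kcal/mol; a lower member can be named in electronic energy in 128 pairs: in free energy the same member is lower in 111, the other in none, and the call is too close in 17; this pair was itself counted for the class. On a further pair from this class, take the difference in free energy to be its value in electronic energy: within 1.1 kcal/mol of that value eight times out of ten; the ranking is kept in 111 of 128 ranked pairs; for a single reaction energy the median shift is 14.7 kcal/mol: at least twice a difference's 0.6 kcal/mol; whether the harmonic treatment is right in itself, these counts do not say. This pair's own difference changes by 1.4 kcal/mol between the two settings, outside the rule's 1.1 kcal/mol; and the isopropyl member keeps the lower reaction energy from electronic energy to free energy.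

How often such an estimate holds was counted on some computed cases of the class; for further cases it may hold less often.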